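A first thought starts from the drawing alone: `C[C@@H:3]([O:4][CH:5]=[CH2:9])[C:8]#[C:2]c1ccoc1>>C[CH:3]=[C:8]=[C:2](c1ccoc1)[CH2:9][CH:5]=[O:4]`. The forecaster pictured the six atoms C3, C8, C2, C9, C5 and O4 rearranging as a ring in a single movement.

What does the drawing fix? On the left, C3 carries a methyl group, a hydrogen, O4 and the alkyne carbon C8. O4 links C3 to the vinyl group made of C5 and C9, and C8 is triply bonded to C2, which bears the furan ring. On the right, C9 is bonded to C2, C5 and O4 form the aldehyde group, and C3, C8 and C2 form an allene. As drawn, C9-C2 forms and O4-C3 breaks.

How high should the climb be? The forecaster judged that the methyl group on C3 would ease the loosening of the carbon-oxygen bond. It reasoned that the furan ring on C2 would spread the developing allene character over C2 and C8 and lower the cost of bending the alkyne. The unsubstituted vinyl end should neither help nor hinder. The forecaster argued that turning an alkyne into an allene would still cost some energy. The forecaster concluded that these effects would balance at one figure for the enthalpy barrier.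

What should the two changing bonds look like at the top of the climb? The forecaster expected C9-C2 to be still long there. It expected O4-C3 to be clearly stretched.

And the look of the transition state? The forecaster reasoned that a strong carbonyl group and a conjugated allene would make the step exothermic. It reasoned that the breaking bond would be moderately advanced and that the forming bond would be partly made. It concluded that the transition state should be central.

What exactly has the calculation treated? The step drawn here, read from left to right, is a propargyl Claisen-type [3,3]-sigmatropic rearrangement to an allene. In the computed transition state, the group on the carbon losing its bond to oxygen is pseudo-axial: seen along the breaking bond, it lies nearer than that carbon's hydrogen to the carbon beyond the oxygen; the pseudo-equatorial arrangement was not computed, so this barrier is that of the pseudo-axial arrangement alone and is not shown to be the reaction's lowest.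

How high is the climb, then? What follows is enthalpy at B3LYP-D3(BJ)/def2-SVP in the gas phase wherever nothing else is named, with each barrier counted from the reactant at its lowest located minimum. The calculation puts the step at a 26.1 kcal/mol barrier in enthalpy above the reactant at its lowest located minimum at B3LYP-D3(BJ)/def2-SVP in the gas phase. The blind forecast of 27.0 kcal/mol for the barrier in enthalpy above the reactant at its lowest located minimum at B3LYP-D3(BJ)/def2-SVP in the gas phase came out 0.9 kcal/mol too high, which counts as a hit. The saddle point has a single imaginary frequency of 427i cm-1, and the path runs in one stage. For the whole step the computed figure is a -20.0 kcal/mol reaction energy in enthalpy between the separate, relaxed molecules of the two sides at B3LYP-D3(BJ)/def2-SVP in the gas phase.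

Where do the two changing bonds stand? The optimised structure has C9-C2 at 2.31 Å at the transition state. The forecast of 2.25 Å for C9-C2 came out 0.06 Å too short, which counts as a hit. The path ends with C9-C2 at 1.52 Å at the product end of the path. The breaking bond starts from O4-C3 at 1.43 Å at the reactant end of the path and stands at O4-C3 at 1.92 Å at the transition state. The forecast of 1.95 Å for O4-C3 came out 0.03 Å too long, which counts as a hit.

What has become of the rest of the ring at this point? Charges are IAO charges and bond orders are Wiberg bond orders in the IAO basis. The oxygen end of the ring shows a bond order of 1.39 for C5-O4 at the transition state beside a bond order of 1.52 for C9-C5. The three-carbon end shows a bond order of 1.38 for C3-C8 beside a bond order of 2.35 for C8-C2. On O4 the calculation has a charge of -0.33 e on O4 at the reactant end of the path, and then a charge of -0.43 e on O4 at the transition state. For C3 the same two points give a charge of 0.09 e on C3 at the reactant end of the path and a charge of 0.02 e on C3 at the transition state.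

How far along is the step as a whole? The saddle point carries a bond order of 0.28 for C9-C2 and a bond order of 0.42 for O4-C3. In terms of progress, C9-C2 has covered 28% of the way to its product bond order, and O4-C3 has covered 55% of the way to its product bond order. O4-C3 is further along than C9-C2 at the transition state. C9-C2 makes up 54% of the stretching of the two forming and breaking bonds in the imaginary mode, and O4-C3 makes up 46% of the stretching of the two forming and breaking bonds in the imaginary mode. On average the two forming and breaking bonds stand at 42% of their change in bond order at the transition state. The blind forecast that the transition state would be central holds: this is a central transition state.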